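Student: How high is the barrier when these two molecules close a ring, and what does the transition state look like?

Tutor: Let us begin where a forecaster began who saw only the drawn structures. The forecaster thought at once of a three-atom unit adding across a double bond in a single event. It reasoned that two pi bonds would be traded for two sigma bonds, so that a great deal of energy should be released. From that release the forecaster inferred that the saddle point should come early, with both new bonds still long. The forecaster argued that the carbon end of the three-atom unit would seek the unsubstituted alkene carbon, and that the nitrogen end would go to the carbon bearing the tert-butyl group. It reasoned that this group should hold the nitrogen end back, so the carbon-carbon contact was expected to be the tighter of the two. For the barrier the forecaster assumed a fast addition, and it thought that the tert-butyl group would add a penalty on top.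

Now the structures themselves. To fix the names, partner A is `[CH:2]#[N+:8][NH-:3]`, which bears C2, N3 and N8, and partner B is `[CH2:5]=[CH:1]C(C)(C)C`, which bears C1 and C5. The whole change is `[CH:2]#[N+:8][NH-:3].CC(C)(C)[CH:1]=[CH2:5]>>CC(C)(C)[C@@H:1]1[NH:3][N:8]=[CH:2][CH2:5]1`. As drawn, C2-C5 forms and N3-C1 forms, and the product `CC(C)(C)[C@H:1]1[CH2:5][CH:2]=[N:8][NH:3]1` holds a ring of five atoms. The triple bond C2-N8 drops to a double bond, and the double bond C5-C1 drops to a single bond.

What does the geometry at the saddle point look like? The reacting atoms form a ring of five atoms there, and the vibration that carries the system across has a single imaginary frequency of 354i cm-1. The optimised structure has C2-C5 at 2.29 Å at the transition state. On that distance, the forecast of 2.15 Å for C2-C5 came out 0.14 Å too short, which counts as a hit. The other contact appears as N3-C1 at 2.51 Å. The forecast of 2.50 Å for N3-C1 came out 0.01 Å too short, which counts as a hit. For scale, the finished ring shows C2-C5 at 1.51 Å at the product end of the path and N3-C1 at 1.48 Å.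

How far have the bonds come? A word on definitions: bond orders are Wiberg bond orders in the IAO basis and charges are IAO charges, at B3LYP-D3(BJ)/def2-SVP. In these terms, C2-C5 stands at 26% of its change in bond order at the transition state, and N3-C1 stands at 20% of its change in bond order. Across the pair, the two forming bonds have made 23% of their change in bond order on average. The alkene bond keeps a C5-C1 bond order of 1.70. As to where the saddle point lies on the path, the blind forecast that the transition state would be early holds: the transition state is early.

That leaves the energies, and a convention is needed: energies are given in electronic energy at ωB97M-V/def2-TZVP//B3LYP-D3(BJ)/def2-SVP in the gas phase, unless something else is named, and a barrier is counted from the separated molecules. The calculation finds a -69.3 kcal/mol reaction energy in electronic energy between the separate, relaxed molecules of the two sides at ωB97M-V/def2-TZVP//B3LYP-D3(BJ)/def2-SVP in the gas phase. The climb depends on the functional: one of them yields a barrier of 5.9 kcal/mol in electronic energy above the separated molecules at PBE0-D3(BJ)/def2-TZVP//B3LYP-D3(BJ)/def2-SVP in the gas phase. Another yields a barrier of 6.8 kcal/mol in electronic energy above the separated molecules at M06-2X/6-311+G(d,p)//B3LYP-D3(BJ)/def2-SVP in the gas phase. The reference method of this answer has a barrier of 7.8 kcal/mol in electronic energy above the separated molecules at ωB97M-V/def2-TZVP//B3LYP-D3(BJ)/def2-SVP in the gas phase. Concerning this height, the blind forecast of 12.0 kcal/mol for the barrier in electronic energy above the separated molecules at ωB97M-V/def2-TZVP//B3LYP-D3(BJ)/def2-SVP in the gas phase came out 4.2 kcal/mol too high.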